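Student: How close can somebody come to the transition state of this cycloaddition with only the drawn structures in hand?

Let us begin with what the forecaster could see. It had the two reactants and the product as drawn, the list of bonds that change, and the method that was to be applied. It had no energy, no length and no bond order from the calculation. The reaction is `Br[C:1]#[N+:6][O-:7].CC[C:3](C)=[CH2:5]>>CC[C@@:3]1(C)[C:1](Br)=[N:6][O:7][CH2:5]1`, and partner A is `[O-:7][N+:6]#[C:1]Br`, which bears C1, N6 and O7, and partner B is `[CH2:5]=[C:3](C)CC`, which bears C3 and C5. In the drawing, C1 carries the bromine and sits at one end of the three-atom chain C1, N6, O7. C3 is the alkene carbon that bears the methyl and the ethyl group, and C5 is the methylene end. C1-C3 forms and O7-C5 forms, so a ring of five atoms closes in the product, with C3 as a carbon bonded to four carbons.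

Now the reasoning. The forecaster reasoned that C1 has to reach the fully substituted alkene carbon while O7 approaches an open methylene end. It expected the carbon-carbon distance at the transition state to be stretched for that reason, and it expected the carbon-oxygen distance to be the shorter of the two. The forecaster thought that the bromine on C1 should help the reaction along somewhat. It judged that the substituents around C3 would weigh more, so that the barrier from the complex should come out moderate. On the place of the transition state along the path, the forecaster argued that the alkene carbon C3 would already be partly pyramidal, and it guessed a central transition state.

Then comes the calculation, starting with the geometry. At the saddle point the reacting atoms form a ring of five atoms, and the path runs in one stage. The optimised structure has C1-C3 measuring 2.30 Å at the transition state. For this carbon-carbon contact, the forecast of 2.25 Å for C1-C3 is 0.05 Å shorter than the calculated value and counts as a hit. The other new contact appears with O7-C5 measuring 2.36 Å. The forecast of 2.15 Å for O7-C5 is 0.21 Å shorter than the calculated value. The guess that the carbon-oxygen distance would be shorter than the carbon-carbon distance does not hold.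

To put a height on the climb we need a convention: what follows is electronic energy at ωB97M-V/def2-TZVP on geometries from B3LYP-D3(BJ)/def2-SVP in the gas phase wherever nothing else is named, with each barrier counted from the complex of the two partners. Counted from two separate molecules, the saddle point stands at a 7.7 kcal/mol barrier in electronic energy above the separated molecules at B3LYP-D3(BJ)/def2-SVP in the gas phase. From the complex, the calculation gives a 16.4 kcal/mol barrier in electronic energy above the complex of the two partners at ωB97M-V/def2-TZVP//B3LYP-D3(BJ)/def2-SVP in the gas phase. Set against that number, the blind forecast of 14.0 kcal/mol for the barrier in electronic energy above the complex of the two partners at ωB97M-V/def2-TZVP//B3LYP-D3(BJ)/def2-SVP in the gas phase lies 2.4 kcal/mol under the calculated value.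

The remaining question is how far the bonds have come at the saddle point. A word on the quantities: bond orders are Wiberg bond orders in the IAO basis and charges are IAO charges, at B3LYP-D3(BJ)/def2-SVP. For the carbon-carbon bond, C1-C3 stands at 26% of its change in bond order at the transition state, and for the carbon-oxygen bond, O7-C5 stands at 23% of its change in bond order. On average the two forming bonds stand at 24% of their change in bond order. As to the place on the path, the blind forecast that the transition state would be central does not hold: this is an early transition state.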